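Which groups sit on or next to the reacting atoms? They stand in the reaction as drawn, `C[N+:8](=[CH2:2])[CH-:3]/[C:1](C)=[C:6](/C1OCCO1)[CH3:5]>>C[N:8]([CH3:2])/[CH:3]=[C:1](/C)[C:6](C1OCCO1)=[CH2:5]`.

As drawn, from left to right, this step is a [1,6] shift of hydrogen from a methyl group, cis to the dipole on the far carbon of the vinyl group, to the methylene end of a vinyl azomethine ylide, giving an N-methyl-1-aminodiene.

What is the molecule on the left? It is the ylide, with a formal positive charge on N8 and a formal negative charge on C3. A methyl group stands on N8, beside the methylene end C2. A further methyl group stands on C1. A dioxolane ring stands on C6, beside the methyl carbon C5, which holds H5.

What is the molecule on the right? It is the aminodiene, and it carries no formal charge. C5 is a methylene end here, and C2 is a methyl carbon on N8 that holds the former H5.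

Which bonds are new and which are gone? The new bond is H5-C2, and H5-C5 breaks. C2 and C5 are the two ends of one chain of six atoms: C2, N8, C3, C1, C6, C5.

What does the drawing change along that chain? C5-C6 rises to a double bond, and C1-C3 rises to a double bond. C6-C1 drops to a single bond, and N8-C2 drops to a single bond.

Both reaction energies are differences between the reactant and the product, each at its lowest located minimum, product side less reactant side; the level is B3LYP-D3(BJ)/def2-SVP in the gas phase, for geometries and harmonic frequencies too; the class is one in which one molecule becomes another. This step has an electronic reaction energy of -22.5 kcal/mol; with zero-point energy it stands at -21.5 kcal/mol: a correction of +1.0 kcal/mol. The correction is a change in zero-point energy, the energy that every vibration keeps even at absolute zero: no molecule is gained or lost here, so the correction reflects stiffer or softer vibrations, not more or fewer of them. Taking every class together, over 17,607 computed steps in which one molecule becomes another, none larger than 26 non-hydrogen atoms, the middle one of the corrections is 0.0 kcal/mol; four in five stay between -0.9 kcal/mol and +1.9 kcal/mol; for a step whose class is not counted, that gives the rule by the count of molecules: the electronic reaction energy as it stands, margin 1.9 kcal/mol. Within the class, over 127 counted steps, the correction has its median at +1.0 kcal/mol; +0.6 kcal/mol to +1.6 kcal/mol holds four of five; this step's own correction lies inside that range. On a further step of the class the estimate of the reaction energy with zero-point energy is its electronic reaction energy plus 1.0 kcal/mol, with a margin of 0.6 kcal/mol (how far that range reaches from its median: at least four in five of the counted steps stay within that margin); the margins told here describe the correction's spread, not the reaction energy's accuracy; the class's margin, 0.6 kcal/mol, is more than half of its median correction's 1.0 kcal/mol: the class's rule tells the sign of the correction rather than its size. On this step the rule by the count of molecules adds nothing: -22.5 kcal/mol against -21.5 kcal/mol computed, 1.0 kcal/mol apart, inside the count's margin of 1.9 kcal/mol. With the class's median, -22.5 kcal/mol plus 1.0 kcal/mol, the estimate for this step, -21.5 kcal/mol, meets the computed value to the tenth; of the two the class's rule lands nearer.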